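`CC(C)(C)C1CC[C:9](=[O+:4][O-:3])[CH2:6]C1`

The bond H6-O3 has to be made and the bond H6-C6 broken in `CC(C)(C)C1CC[C:9](=[O+:4][O-:3])[CH2:6]C1>>CC(C)(C)[C@@H]1CC[C:9]([O:4][OH:3])=[CH:6]C1`. As drawn, from left to right, this step is a 1,4-shift of a hydrogen from the syn alkyl group of a carbonyl oxide to its end oxygen. The reactant `CC(C)(C)C1CC[C:9](=[O+:4][O-:3])[CH2:6]C1` is a carbonyl oxide built on a six-membered carbocycle. Its ring carbon C9 carries a double bond to O4, and O4 is joined in turn to the terminal oxygen O3. As drawn, O4 bears the formal positive charge and O3 the formal negative charge. C9 has two ring neighbours, and one of them is the methylene carbon C6, which holds H6 and one further hydrogen. The ring carbon opposite C9 bears a tert-butyl group. The product `CC(C)(C)[C@H]1C[CH:6]=[C:9]([O:4][OH:3])CC1` is an alkenyl hydroperoxide, in which neither oxygen carries a formal charge. C6-C9 rises to a double bond within the ring and C9-O4 drops to a single bond. O3 now bears the former H6, C6 bears one hydrogen, and C9 bears the peroxide chain on its alkene carbon. Gas phase, electronic energies, barriers from the reactant at its lowest located minimum; the geometries come from B3LYP-D3(BJ)/def2-SVP. At B3LYP-D3(BJ)/def2-SVP this step's barrier is 15.0 kcal/mol, at B3LYP-D3(BJ)/def2-TZVP 16.8 kcal/mol: a move by +1.8 kcal/mol. The median move among 63 steps of its class computed alike is +1.4 kcal/mol; between +0.6 kcal/mol and +1.8 kcal/mol fall eight of ten moves: this step lies at the upper edge of that span. The barrier at B3LYP-D3(BJ)/def2-TZVP of a next step computed alike is estimated by its barrier at B3LYP-D3(BJ)/def2-SVP with the class's median added, give or take 0.8 kcal/mol: the sum lay that near in eight of ten or more of the steps counted. Left as they are, this step's two barriers are 1.8 kcal/mol apart; the sum comes to 16.4 kcal/mol with the median, 0.4 kcal/mol away: within the allowance. The 63 steps counted do not include this step.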